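`[H]/N=[CH:6]\[C:9](=C)C.N[CH:5]=[O:4]`

Which of the bonds C9-C5, C6-O4, C9-C6 and C5-O4 are made, which are broken, and what do the atoms carry on each side of `[H]/N=[CH:6]\[C:9](=C)C.N[CH:5]=[O:4]>>[H]/N=[CH:6]\[O:4][CH:5](N)[C:9](=C)C`? A carbon-carbon bond forms, a carbon-oxygen bond forms, a carbon-carbon bond breaks and a carbon-oxygen double bond becomes a single bond: this step and the other members of its class, steps that start from two molecules, taken from a public data set and computed anew, share this pattern of bonds. For the class it counts which bonds change and which of them share an atom, nothing else in the molecules; no member has more than 10 non-hydrogen atoms. One molecule, `[H]/N=[CH:6]\[C:9](=C)C`, is an imine: C6 carries one hydrogen, a double bond to the imine nitrogen and a single bond to C9, and C9 also carries a methyl group and a double bond to a methylene end. The other molecule, `N[CH:5]=[O:4]`, is formamide: C5 carries one hydrogen, an amino group and a double bond to O4. C9-C6 breaks and C9-C5 forms, and C9 passes from the imine carbon to the formamide carbon. C6-O4 forms, joining the imine carbon to the formamide oxygen, and C5-O4 drops to a single bond. At the saddle point, C5, O4, C6 and C9 form a ring of four atoms. In the product, `[H]/N=[CH:6]\[O:4][CH:5](N)[C:9](=C)C`, O4 is a bridging oxygen between C6 and C5; C6 now bears O4 in place of C9, and C5 bears its hydrogen, its amino group, O4 and C9. The geometries come from B3LYP-D3(BJ)/def2-SVP; the barriers, electronic energies in the gas phase, count from the separated molecules. Between M06-2X/def2-TZVP and ωB97M-V/def2-TZVP this step's barrier moves by +0.9 kcal/mol: from 80.9 kcal/mol to 81.8 kcal/mol. Its class, 73 steps computed alike, has a median of +0.9 kcal/mol for that change, with eight of ten from -0.5 kcal/mol to +1.5 kcal/mol: this step lies inside that span. Here the allowance outweighs the class's median move, +0.9 kcal/mol; the barrier at ωB97M-V/def2-TZVP of a next step computed alike is estimated by its barrier at M06-2X/def2-TZVP with the class's median added, give or take 1.4 kcal/mol: in the class itself that held for eight of ten or more of the steps. Taken as it is, this step's barrier at M06-2X/def2-TZVP misses the one at ωB97M-V/def2-TZVP by 0.9 kcal/mol; adding the median gives 81.8 kcal/mol and leaves 0.0 kcal/mol: within the allowance. This step belongs to the 73 steps counted.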